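Start with the drawing: `CCOC(=O)C[C@@H:6]([CH2:9]C)[O:1][C:4](SC)=[S:5]>>CCOC(=O)C/[CH:6]=[CH:9]/C.CS[C:4](=[O:1])[SH:5]`. C6 carries O1, one hydrogen, C9 and a methylene that leads on to the ester group. C9 is the neighbouring carbon, with a methyl group and H9 on it. O1 links C6 to C4, and C4 bears the thiocarbonyl sulfur S5 and a methylthio group.

The step drawn here, read from left to right, is a Chugaev elimination.

The reacting atoms form a ring of six atoms at the transition state. S5 reaches H9 across that ring: H9-S5 forms, while H9-C9 and C6-O1 break. C9-C6 rises to a double bond, O1-C4 rises to a double bond, and C4-S5 drops to a single bond.

From these structures the forecaster reasoned that moving a hydrogen from carbon to a soft sulfur would cost energy. It thought the carbon-oxygen bond would have to stretch at the same moment. The forecaster judged that the two alkyl branches on C6 should help somewhat. It expected the sulfur to be a good end point for the hydrogen.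

For the overall balance, the forecaster reasoned that turning the thiocarbonyl group into a carbonyl group would be a large gain. Against this should stand the loss of a carbon-oxygen bond and a carbon-hydrogen bond, and the new carbon-carbon double bond should repay part of that. The forecaster concluded that the reaction energy would lie uphill, since the new alkene would be only disubstituted and out of conjugation with the ester group.

How high is the climb? From here on, what follows is electronic energy at ωB97M-V/def2-TZVP on geometries from B3LYP-D3(BJ)/def2-SVP in the gas phase, with each barrier counted from the reactant at its lowest located minimum, wherever nothing else is named. The calculation arrives at a barrier that comes to 42.7 kcal/mol in electronic energy above the reactant at its lowest located minimum at ωB97M-V/def2-TZVP//B3LYP-D3(BJ)/def2-SVP in the gas phase. The blind forecast of 37.0 kcal/mol for the barrier in electronic energy above the reactant at its lowest located minimum at ωB97M-V/def2-TZVP//B3LYP-D3(BJ)/def2-SVP in the gas phase proved 5.7 kcal/mol too low.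

Now the kind of energy. The first correction brings a barrier that comes to 38.6 kcal/mol in electronic energy with zero-point energy above the reactant at its lowest located minimum at ωB97M-V/def2-TZVP//B3LYP-D3(BJ)/def2-SVP in the gas phase. Next comes a barrier that comes to 38.7 kcal/mol in enthalpy above the reactant at its lowest located minimum at ωB97M-V/def2-TZVP//B3LYP-D3(BJ)/def2-SVP in the gas phase.

The free energy of activation is the free-energy difference between the saddle point and the starting minimum, the quantity that rate theory ties to how fast a step goes.

For this step the harmonic treatment yields a barrier that comes to 38.9 kcal/mol in free energy (harmonic, 1 atm) above the reactant at its lowest located minimum at ωB97M-V/def2-TZVP//B3LYP-D3(BJ)/def2-SVP in the gas phase. A change of standard state yields a barrier that comes to 38.9 kcal/mol in free energy (harmonic, 1 M) above the reactant at its lowest located minimum at ωB97M-V/def2-TZVP//B3LYP-D3(BJ)/def2-SVP in the gas phase. Treating the low modes separately yields a barrier that comes to 38.6 kcal/mol in free energy (low modes after Grimme, 1 atm) above the reactant at its lowest located minimum at ωB97M-V/def2-TZVP//B3LYP-D3(BJ)/def2-SVP in the gas phase. The same treatment at the other standard state yields a barrier that comes to 38.6 kcal/mol in free energy (low modes after Grimme, 1 M) above the reactant at its lowest located minimum at ωB97M-V/def2-TZVP//B3LYP-D3(BJ)/def2-SVP in the gas phase.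

Where does the count begin? The minimum at the reactant end of the path is a starting point of its own. From there the step shows a barrier that comes to 33.4 kcal/mol in electronic energy above the minimum at the reactant end of the path at ωB97M-V/def2-TZVP//B3LYP-D3(BJ)/def2-SVP in the gas phase.

Now the end of the path. The step has a reaction energy of 0.0 kcal/mol in electronic energy between the minima at the two ends of the path at B3LYP-D3(BJ)/def2-SVP in the gas phase. It also has a reaction energy of -0.6 kcal/mol in electronic energy between the minima at the two ends of the path at ωB97M-V/def2-TZVP//B3LYP-D3(BJ)/def2-SVP in the gas phase. The calculation adds a reaction energy of 15.3 kcal/mol in electronic energy between the separate, relaxed molecules of the two sides at ωB97M-V/def2-TZVP//B3LYP-D3(BJ)/def2-SVP in the gas phase. The blind forecast of 3.0 kcal/mol for the reaction energy in electronic energy between the separate, relaxed molecules of the two sides at ωB97M-V/def2-TZVP//B3LYP-D3(BJ)/def2-SVP in the gas phase proved 12.3 kcal/mol too low.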